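`O=c1o[cH:4][cH:5][c:8](-c2ccccc2)[cH:2]1.CS[C:6]#[CH:3]>>CS[C:6]1=[CH:3][C@H:4]2OC(=O)[C@@H:2]1[C:8](c1ccccc1)=[CH:5]2`

`O=c1o[cH:4][cH:5][c:8](-c2ccccc2)[cH:2]1.[CH:6]#[CH:3]>>O=C1O[C@@H:4]2[CH:5]=[C:8](c3ccccc3)[C@H:2]1[CH:6]=[CH:3]2`

As drawn, from left to right, either reaction is a Diels-Alder reaction of a 2-pyrone with an alkyne.

Same in the methylthio member and the hydrogen member: the pyrone, `O=c1[cH:2][c:8](-c2ccccc2)[cH:5][cH:4]o1`, a six-membered ring of five carbons and one oxygen, with the carbonyl carbon next to that oxygen. Going round from the ring oxygen, the atoms run C4, C5, C8, C2, then the carbonyl carbon. A phenyl group sits on C8, next to C2. The four atoms C2, C8, C5 and C4 are the diene part, and the two alkyne carbons are C6 and C3.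

The bond changes are shared as well. C2-C6 forms and C4-C3 forms, and no bond breaks. C6-C3, the triple bond of the alkyne, is a double bond in the product. Inside the pyrone, C2-C8 and C5-C4 each drop to a single bond, and C8-C5 rises to a double bond.

The one change is the group on C6. The methylthio member uses `[CH:3]#[C:6]SC`, with a methylthio group on C6, joined through its sulfur. The hydrogen member uses `[CH:6]#[CH:3]`, with a hydrogen on C6. C6 is one end of the new C2-C6 bond, so the group sits directly on a reacting atom.

The products are `CS[C:6]1=[CH:3][C@@H:4]2[CH:5]=[C:8](c3ccccc3)[C@H:2]1C(=O)O2` and `O=C1O[C@H:4]2[CH:3]=[CH:6][C@@H:2]1[C:8](c1ccccc1)=[CH:5]2`, each a bridged bicyclic lactone with bridgeheads C2 and C4. Three bridges join these two atoms: the C6-C3 double bond, the C8-C5 double bond, and the lactone's carbonyl carbon with its oxygen.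

The zero of both barriers is the separated molecules; every barrier below is an electronic energy at B3LYP-D3(BJ)/def2-SVP; both media are asked on one set of geometries, optimised in the gas phase; two barriers that lie 1.0 kcal/mol or less apart count as too close to call.

The methylthio member comes to a barrier of 16.5 kcal/mol in the gas phase, the hydrogen member to one of 18.9 kcal/mol: the two lie 2.4 kcal/mol apart, and the methylthio member has the lower barrier.

In a conductor-like polarizable continuum model of toluene one finds a barrier of 16.8 kcal/mol for the methylthio member and of 19.4 kcal/mol for the hydrogen member; between the two lies a gap of 2.6 kcal/mol, the methylthio member being the lower.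

From the gas phase to the conductor-like model of toluene the methylthio member's barrier moves by +0.3 kcal/mol and the hydrogen member's by +0.5 kcal/mol; taken as the hydrogen member's barrier less the methylthio member's, the gap is +2.4 kcal/mol in the gas phase and +2.6 kcal/mol in the conductor-like model of toluene, a move of 0.2 kcal/mol.

Over 533 counted pairs, made of 315 reactions of this class, the same change of medium moves a barrier by 0.7 kcal/mol in the median and a pair's gap by 0.2 kcal/mol, sizes without sign; eight of ten gaps move by 0.5 kcal/mol or less; 344 of the pairs have a gap that is called in the gas phase: in the conductor-like model of toluene the order is kept in 320 of these, turned round in none and too close to call in 24; this pair is among those counted.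

With a further pair of the class in view, carry the gap over from the gas phase to the conductor-like model of toluene unchanged and allow 0.5 kcal/mol, which covers eight cases of ten; against a gap's 0.2 kcal/mol, a barrier's own median move is 0.7 kcal/mol: twice as much or more; how true the continuum model is lies outside these numbers.

This pair's gap moves by 0.2 kcal/mol, within the 0.5 kcal/mol that eight of ten keep; the methylthio member has the lower barrier in the gas phase and in the conductor-like model of toluene alike: the order holds.

How often such an estimate holds was counted on some computed cases of the class; for further cases it may hold less often.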